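`c1ccc([C:3]2=[CH:9][C:2](=[O:4])[C:1](=[O:5])[O:8]2)c(C2CC2)c1`

An aryl group on C3 and two neighbouring carbonyl carbons, C2 and C1, stand out in the drawing: `c1ccc([C:3]2=[CH:9][C:2](=[O:4])[C:1](=[O:5])[O:8]2)c(C2CC2)c1>>c1ccc([C:3]([CH:9]=[C:2]=[O:4])=[O:8])c(C2CC2)c1.[C-:1]#[O+:5]`. As drawn, from left to right, this step is a loss of carbon monoxide from a furan-2,3-dione to an alpha-oxoketene.

The starting material holds a five-membered ring of four carbons and one oxygen: C3, C9, C2, C1 and O8. C3 carries the aryl group, a benzene ring with a cyclopropyl group on the ring carbon next to the point of attachment. C3 is also joined to the ring oxygen O8 and double-bonded to C9, and C9 bears the one hydrogen of the ring. Next along comes C2, a ketone carbon with its oxygen O4, then C1, a carbonyl carbon with its oxygen O5, which closes the ring through O8. C1 stands between C2 and O8, and it is the one ring carbon that leaves.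

Two bonds break, both at C1: O8-C1 and C1-C2. C1 departs with O5 as carbon monoxide, and C1-O5 rises to a triple bond. The ring is gone, and an open chain remains. O8-C3 rises to a double bond: C3 is now a ketone carbon bearing the aryl group. C9-C3 drops to a single bond and C2-C9 rises to a double bond: C2 now bears double bonds to both C9 and O4, the ketene unit. The benzene ring and the cyclopropyl group are drawn unchanged on both sides.

Geometries from B3LYP-D3(BJ)/def2-SVP; on them electronic energies in the gas phase, barriers from the reactant at its lowest located minimum. From B3LYP/def2-SVP to B3LYP-D3(BJ)/def2-SVP this step's barrier goes from 29.1 kcal/mol to 29.5 kcal/mol: by +0.4 kcal/mol. The class's own record, 219 steps computed alike: a median move of -0.5 kcal/mol, eight of ten from -1.0 kcal/mol to -0.2 kcal/mol: this step lies over the upper end of that span. A small median move, -0.5 kcal/mol: on a next step of this class computed alike allow for 0.5 kcal/mol around the barrier at B3LYP/def2-SVP with the median added: so near the sum came to the barrier at B3LYP-D3(BJ)/def2-SVP in eight of ten or more of these steps. Held against this step: the sum, 28.6 kcal/mol, lies 0.9 kcal/mol from the barrier at B3LYP-D3(BJ)/def2-SVP, 29.5 kcal/mol: outside the allowance.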